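For the step `FC(CO[C@]([NH2+:1]CCC)([O-:9])[C@H]1N(C([C@H](CS)C)=O)CC2(C1)SCCS2)(F)F.[nH:5]1cccc[c:3]1=[O:10]>>C(C[NH:1][C@@]([OH:9])([C@H]1N(CC2(SCCS2)C1)C(=O)[C@H](CS)C)OCC(F)(F)F)C.c1ccc[n:5][c:3]1[OH:10]`, how large is the barrier, and how long are N5-H5 and O9-H5 at the saddle?

The forecaster saw the structures, the bonds that change, the level, the medium and the question; it saw no number of the calculation. In kind, the step is a proton relay via 2-pyridone which converts a zwitterionic tetrahedral adduct into the neutral one. In the substrate N1 bears H1 and a formal positive charge. O9 bears a formal negative charge, and both atoms sit on one carbon. In the pyridone H5 sits on the ring nitrogen N5, and O10 is double-bonded to the neighbouring C3. Two bonds form and two break: O9-H5 and H1-O10 form, N1-H1 and N5-H5 break.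

The forecaster reasoned that a charge-separated adduct should be very unfavourable in the gas phase. It expected poor stabilisation of the alkoxide at O9. The forecaster argued that neutralising the charges should release much energy. The short contacts in the cyclic arrangement should need little reorganisation. The forecaster concluded that these points should make the step easy. The forecaster thought that the two transfers need not be synchronous. It reasoned that moving H1 first would give a protonated pyridone, a poor intermediate. The forecaster judged moving H5 first much more reasonable because the alkoxide should be the strongest base present. It pictured H5 near the middle of the gap between N5 and O9, slightly closer to N5. The N5-H5 bond would be stretched beyond its normal length.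

OrbMol v2 (a neural network potential) provided both geometries and energies. The measure is gas-phase electronic energy, from the minimum on the reactant side; in that minimum the molecules form one complex. The step comes to a -4.8 kcal/mol reaction energy between the two end minima, with the products still together as one complex. For the climb, the computation finds a 5.0 kcal/mol barrier. The blind guess of 2.5 kcal/mol for the barrier was 2.5 kcal/mol too low. The barrier counts from one arrangement and conformer of the partners, and a lower one is not ruled out.

Now the bonds to the two moving hydrogens. GFN2-xTB yielded the bond orders, of Wiberg's kind. For H1 the computed structure has a bond order of 0.53 for N1-H1 in the transition structure and a bond order of 0.34 for H1-O10. For H5 it has a bond order of 0.43 for N5-H5 and a bond order of 0.44 for O9-H5. In the pyridone ring, the carbon-oxygen bond comes with a bond order of 1.35 for O10-C3.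

Now the lengths of the two bonds that break. The optimised reactant has N5-H5 of length 1.05 Å at the path's start and N1-H1 measuring 1.05 Å at the reactant end. Next comes N1-H1 measuring 1.20 Å at the saddle point, then N5-H5 measuring 1.29 Å in the transition state. The guess of 1.22 Å for N5-H5 lay 0.07 Å too short.

Last, the lengths of the two bonds that form. These give an H1-O10 separation of 0.99 Å at the path's product end and O9-H5 measuring 0.99 Å at the product end of the path. Set beside them stand H1-O10 measuring 1.30 Å at the saddle point and O9-H5 measuring 1.20 Å in the transition structure. The forecast of 1.28 Å for O9-H5 was 0.08 Å too long. The potential imitates ωB97M-V/def2-TZVPD. A fit to DFT on related steps lowered the energy of the saddle point by three tenths of a kcal/mol. The electronic energies include no zero-point energy, while a hydrogen moves in this step.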